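`[H]/[O+:10]=[C-:2]\[CH:12](N)C(C)=O>>CC(=O)/[C:12](N)=[CH:2]\[OH:10]` is the first reaction, and `CC(C)[C:1]12N[N:9]1[C:6](C)=[CH:7]2>>CC(C)[c:1]1[nH][n:9][c:6](C)[cH:7]1` is the second reaction. I accept nothing from an arrow until every labelled atom has been traced from the left side to the right.

Start with what goes into the first reaction, `[H]/[O+:10]=[C-:2]\[CH:12](N)C(C)=O`. It is an open chain. C2 is drawn with a formal negative charge and with two neighbours, O10 and C12. O10 is drawn with a formal positive charge, a double bond to C2 and one hydrogen of its own. C12 has four substituents: C2, an amino group, an acetyl group and H12. Is there a hydrogen on C2 at the start? The drawing has none. Count the bonds to hydrogen while the structure is in view: one on O10, one on C12, two in the amino group and three in the methyl group of the acetyl unit, seven by my count.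

Now the right side, `CC(=O)/[C:12](N)=[CH:2]\[OH:10]`. The former H12 is bonded to C2 there and is gone from C12. C2-H12 forms and C12-H12 breaks: the hydrogen moves from one carbon to the carbon beside it. C12-C2 rises to a double bond. C2-O10 drops to a single bond, and both formal charges are gone from the drawing. O10 keeps its hydrogen and ends as a hydroxyl group on an alkene carbon. The amino group and the acetyl group stay on C12, untouched. At the saddle point three of the four named atoms form a ring, namely C2, H12 and C12, while the bond out to O10 lies outside it.

The level is ωB97M-V/def2-TZVP on geometries from B3LYP-D3(BJ)/def2-SVP in the gas phase throughout; each barrier is counted from the minimum at the reactant end of the path. Temperature 298.15 K; zero-point and thermal terms from a frequency calculation at B3LYP-D3(BJ)/def2-SVP. From electronic energy to free energy, the first reaction's barrier in kcal/mol reads 26.4 (electronic energy), 24.4 (zero-point energy added), 24.3 (enthalpy), 24.2 (free energy, harmonic, 1 atm), 24.3 (free energy, low modes after Grimme, 1 M).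

The second reaction starts from `CC(C)[C:1]12N[N:9]1[C:6](C)=[CH:7]2`. The molecule is bicyclic: a three-membered ring holding two nitrogens shares one edge with a four-membered ring holding one nitrogen and a carbon-carbon double bond. The shared edge is C1-N9, the one bond that breaks. C1 is a carbon with four heavy neighbours: the isopropyl group, the nitrogen that bears a hydrogen, N9 and C7. N9 is bonded to three atoms, C1, C6 and the other nitrogen, and bears no hydrogen. C6 bears a methyl group and is drawn with a double bond to C7, which bears one hydrogen. Bonds to hydrogen, counted again: three in the methyl group on C6, one on C7, seven in the isopropyl group and one on nitrogen, twelve by my count. Each of the twelve hydrogens has the same partner on both sides of the arrow.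

On the right stands `CC(C)[c:1]1[nH][n:9][c:6](C)[cH:7]1`. C1-N9 breaks, and both small rings vanish with it. What is left is a single five-membered ring, a pyrazole, made of three carbons and two adjacent nitrogens. C1-C7 gains double-bond character, and C6-N9 gains double-bond character. The double bond drawn between C6 and C7 at the start is drawn as one of the delocalised ring bonds at the end. Every pair of atoms joined on the right was already joined on the left. The isopropyl group stays on C1, the methyl group on C6, the hydrogen on its nitrogen.

The second reaction's barrier in kcal/mol: electronic energy 25.0; with zero-point energy 23.7; enthalpy 23.8; free energy (harmonic, 1 atm) 23.3; free energy (low modes after Grimme, 1 M) 23.6. Moving the standard state from 1 atm to 1 M leaves both free-energy barriers as they are: in each reaction one species goes in and one saddle point comes out. What is left of the last step once the standard state is set aside, about +0.1 in the first reaction and about +0.2 kcal/mol in the second, is the low modes' treatment after Grimme.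

Now the two drawings beside each other. In both, a nitrogen with hydrogen on it looks on unchanged and a methyl group rides along. Much else differs. The first reaction keeps a chain a chain, has oxygen in two places, and starts with formal charges that its product lacks; one of its bonds forms and one breaks. The second reaction contains no oxygen and no formal charge, and it opens two fused small rings into one ring by a single breaking bond. Both drawings have been checked atom by atom. Read off the named atoms, one or more of the bonds that form or break in the first reaction end at a hydrogen atom, in the second reaction none does; both start from one molecule and end as one.

H12 leaves carbon C12 for carbon C2: among the 830 reactions from one molecule, where a hydrogen goes from carbon to carbon, the zero-point step has a median of -3.7 and its first and last tenth at -5.2 and -2.7 kcal/mol: the first reaction's, -2.0 kcal/mol, lies above the last. Carbon and nitrogen alone make up the named atoms of the ring opening: the second reaction's zero-point step, -1.3 kcal/mol, lies between the first and the last tenth of the 5,257 reactions from one molecule with no hydrogen among the atoms whose bonds form or break: median -1.9, first and last tenth -3.3 and -0.8 kcal/mol. Taking the hydrogen shift and the ring opening in turn, adding zero-point energy moves the first reaction's barrier by -2.0 and the second reaction's by -1.3 kcal/mol: the first reaction's step is the lower by 0.7 kcal/mol. Bonds to hydrogen were counted off both drawings above, and the first reaction has seven modes above 2,500 cm-1 in the reactant and six at the saddle point; the second has twelve and twelve; in both the first count equals the number of bonds to hydrogen atoms. Among the bonds to hydrogen of the open-chain reactant is C12-H12, which breaks: the modes above 2,500 cm-1 move the first reaction's barrier by -3.3 and the second's by +0.3 kcal/mol: the first reaction's part is the lower by 3.6 kcal/mol; all other modes together move the first's by +1.3 and the second's by -1.6 kcal/mol. Beyond the two molecules drawn, the zero-point step is the lower where a hydrogen is among the atoms whose bonds form or break, as in 79 of 100 pairs of this kind. The modes above 2,500 cm-1 are the stretches of the bonds to hydrogen; in the first reaction the one such bond that breaks has no stretch of that kind at the saddle point: it has become the motion over the barrier, which carries no zero-point energy: so the first reaction's barrier with zero-point energy falls. With the hydrogen shift beside the ring opening, the first reaction's barrier less the second's is +1.4 kcal/mol in electronic energy and +0.7 kcal/mol in free energy (low modes after Grimme, 1 M): the gap moves by no more than 1.0 kcal/mol.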